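The bonds that have to be made and broken carry their atom labels in the reaction as drawn: `Brc1ccc([C:7](=[CH2:4])[N-:8][N+:1]#[C:3]c2ccccc2)cc1>>Brc1ccc([C:7]2=[N:8][N:1]=[C:3](c3ccccc3)[CH2:4]2)cc1`. The step drawn here, read from left to right, is a 1,5-electrocyclisation of an N-vinyl nitrile imine. The reactant is neutral overall and carries two formal charges: N8 bears the negative one and N1 the positive one. Its reacting atoms form an open chain of five, running C4, C7, N8, N1, C3. C4 is the terminal methylene carbon, with two hydrogens and a double bond to C7. C7 has three partners: C4, N8 and a phenyl ring with bromine at the para position. N8 is joined by single bonds to C7 and to N1. N1 is triply bonded to C3, and C3 carries an unsubstituted phenyl ring. The two ends of the chain, C4 and C3, have no bond between them in the reactant. One new bond has to be made: C3-C4 forms, between those two ends. No connection between atoms is lost, and the other changes are changes of order. C7-C4 drops to a single bond. N8-C7 rises to a double bond. C3-N1, drawn as a triple bond in the reactant, is drawn as a double bond in the product. The nitrogen-nitrogen bond is drawn single on both sides, and no hydrogen changes place. The product is a five-membered ring of three carbons and two adjacent nitrogens, with no formal charges. C4 is now a ring methylene between C3 and C7, each of which bears its aryl ring and a double bond to nitrogen. Geometries from B3LYP-D3(BJ)/def2-SVP; on them electronic energies in the gas phase, barriers from the reactant at its lowest located minimum. From B3LYP/def2-SVP to B3LYP-D3(BJ)/def2-SVP this step's barrier goes from 17.9 kcal/mol to 16.1 kcal/mol: by -1.8 kcal/mol. Its class, 52 steps computed alike, has a median of -1.8 kcal/mol for that change, with eight of ten from -2.0 kcal/mol to -1.2 kcal/mol: this step lies inside that span. In eight of ten or more of these steps the class's median, added to the barrier at B3LYP/def2-SVP, gave the barrier at B3LYP-D3(BJ)/def2-SVP to within 0.6 kcal/mol: on a next step of the class computed alike allow for that much. On this step itself 17.9 kcal/mol with the median added gives 16.1 kcal/mol, 0.0 kcal/mol from the 16.1 kcal/mol at B3LYP-D3(BJ)/def2-SVP: within that allowance; without the median added the miss is 1.8 kcal/mol; this step is one of the 52 steps counted.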